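What does swapping the ethyl group for a dimethoxymethyl group do to the barrier when this ring breaks apart?

Let us begin with what is drawn. The ethyl member is `CC[C@@H](C)[c:3]1[n:8][s:4][c:1](=O)[o:5]1`, and the dimethoxymethyl member is `COC(OC)[C@H](C)[c:3]1[n:8][s:4][c:1](=O)[o:5]1`. Both have a five-membered ring in which C3 is bonded to N8 and O5, S4 is bonded to N8 and C1, and C1 carries a double-bonded oxygen outside the ring. C3 bears a side-chain carbon that holds a hydrogen, a methyl group and the group that varies. The varied group therefore stands on no reacting atom. It sits on the atom next to C3. The step itself is `CC[C@@H](C)[c:3]1[n:8][s:4][c:1](=O)[o:5]1>>CC[C@@H](C)[C:3]#[N+:8][S-:4].O=[C:1]=[O:5]`. C3-O5 and S4-C1 break, carbon dioxide leaves, and C3, N8 and S4 remain as a chain.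

From these structures alone, a forecaster expected the ethyl group to leave the ring and the forming dipole unperturbed. The forecaster reasoned that the dimethoxymethyl group would draw electron density from C3 and would make the carbon end of the dipole harder to form. The forecaster also reasoned that its oxygens could fold back over the ring and that such a contact would favour the closed reactant. Both effects were expected to push the dimethoxymethyl barrier up. The forecaster judged these influences remote and second-order, and it expected the gap to reflect that, with the ethyl member having the lower barrier.

Barriers are counted from the reactant at its lowest located minimum; unless something else is named they are given in electronic energy, in the gas phase, at ωB97M-V/def2-TZVP//B3LYP-D3(BJ)/def2-SVP. The blind forecast that the ethyl member would have the lower barrier does not hold: the barrier in electronic energy above the reactant at its lowest located minimum at ωB97M-V/def2-TZVP//B3LYP-D3(BJ)/def2-SVP in the gas phase for the dimethoxymethyl member, 37.4 kcal/mol, is lower than that for the ethyl member, 39.1 kcal/mol. As for the gap, the blind forecast of 1.2 kcal/mol for the gap by which the ethyl member would lie below the other, both barriers taken in electronic energy above the reactant at its lowest located minimum at ωB97M-V/def2-TZVP//B3LYP-D3(BJ)/def2-SVP in the gas phase, came out 2.9 kcal/mol too large. Stated from the ethyl side, the barrier in electronic energy above the reactant at its lowest located minimum at ωB97M-V/def2-TZVP//B3LYP-D3(BJ)/def2-SVP in the gas phase of the ethyl member lies 1.7 kcal/mol above that of the dimethoxymethyl member.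

Now to the transition states. By bond order is meant the Wiberg bond order in the IAO basis, at B3LYP-D3(BJ)/def2-SVP. C3 is the ring atom bonded to the carbon that carries the varied group. The bond to ask about next is C3-O5, then S4-C1. Setting the two members side by side, the two members are about the same in the C3-O5 distance, the S4-C1 distance, the share of its change in bond order that C3-O5 has made and the share of its change in bond order that S4-C1 has made, all at the transition state. Within each member, C3-O5 is further along than S4-C1 at the transition state of the ethyl member, and at the transition state of the dimethoxymethyl member, S4-C1 is less advanced than C3-O5. On the place of the saddle point along the path, the transition state is late in both members.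

The end of the step comes next: the reaction energy in electronic energy between the separate, relaxed molecules of the two sides at ωB97M-V/def2-TZVP//B3LYP-D3(BJ)/def2-SVP in the gas phase for the dimethoxymethyl member, 21.3 kcal/mol, and that for the ethyl member, 21.5 kcal/mol, are about the same. For the level that supplied the geometries, the barrier in electronic energy above the reactant at its lowest located minimum at B3LYP-D3(BJ)/def2-SVP in the gas phase for the ethyl member, 32.8 kcal/mol, is higher than that for the dimethoxymethyl member, 31.0 kcal/mol.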